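Notes on one step, drawn with labels: `n1nn(CC)cc1COc1c([CH:10]=[O:9])cc(F)cc1.[C:1]1(=[CH:6]COCC1)[N:7]1CCC[C@H]1[C:5](=O)[OH:3]>>[C:5](=O)([O-:3])[C@@H]1CCC/[N+:7]1=[C:1]1/[C@H:6](COCC1)[C@H:10]([OH:9])c1c(OCc2nnn(CC)c2)ccc(F)c1`.

C10 is the aldehyde carbon, double-bonded to O9. It sits on a benzene ring that also carries fluorine, and the ring carbon next door bears an ether oxygen, linked through a methylene to an ethyl triazole. C1 and C6 make up the enamine double bond. C1 bears N7, the proline nitrogen, and C6 carries one hydrogen and a methylene joined to the ring oxygen. That ring has six members, one of them oxygen. On the proline ring, the carbon next to N7 bears the carboxylic acid: C5, with O3 and its hydrogen H3.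

What happens here is an addition of a proline enamine to an aldehyde.

Comparing the two drawings: C10-C6 forms, O9-H3 forms, and H3-O3 breaks. That makes two bonds formed and one broken. C1-C6 drops to a single bond, N7-C1 rises to a double bond, and C10-O9 becomes single. In the product, N7 carries a formal plus charge, O3 a formal minus charge, and O9 is a hydroxyl oxygen.

How close are C10 and C6 in the transition structure? The computed structure shows C10-C6 at 2.01 Å at the saddle. Where does H3 stand between its two oxygens? H3-O3 at the transition state, 1.06 Å, is shorter than O9-H3, 1.39 Å. Reference values from the two sides: an H3-O3 distance of 0.98 Å at the reactant end, and an O9-H3 distance of 0.99 Å at the product end of the path. For the carbon pair, the product side has C10-C6 measuring 1.59 Å at the path's product end.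

Next, the electronic picture of that same structure. One convention here: the Wiberg bond orders were computed with GFN2-xTB. What are the bond orders of the three drawn changes? The saddle point has a C10-C6 bond order of 0.42 in the transition state, an O9-H3 bond order of 0.22 and an H3-O3 bond order of 0.62. Around the enamine, the computation returns a C1-C6 bond order of 1.33 and an N7-C1 bond order of 1.37. The two remaining oxygen contacts show a C10-O9 bond order of 1.42 and an O3-C5 bond order of 1.27.

What is the barrier? For the energies, values are gas-phase free energy (298 K, 1 atm, low modes treated after Grimme), counted from the complex of both partners, if nothing else is said. The source of the structures and energies is OrbMol v2, which is a neural network potential. This step needs a barrier that comes to 16.0 kcal/mol. And the product side? It comes with a 2.2 kcal/mol reaction energy from one end of the path to the other. The barrier belongs to one initial conformer. The potential approximates ωB97M-V/def2-TZVPD. To match DFT on steps of this kind, the energy of the saddle point was lowered by three tenths of a kcal/mol.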